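Let us start with what the drawing gives us: `O=[S@@:7]1[CH2:2][C:3](c2ncco2)=[CH:1][CH2:4][O:5]1`. We have a six-membered ring. S7 carries a doubly bonded oxygen and sits between the ring oxygen O5 and the methylene carbon C2. Next to C2 stands C3, which bears the oxazole ring and is double-bonded to C1. C1 is bonded to the second methylene carbon, C4, and C4 is bonded to O5.

Now we write the reaction out: `O=[S@@:7]1[CH2:2][C:3](c2ncco2)=[CH:1][CH2:4][O:5]1>>O=[S:7]=[O:5].c1coc([C:3](=[CH2:2])[CH:1]=[CH2:4])n1`. C2-S7 breaks and C4-O5 breaks. S7 and O5 leave with the doubly bonded oxygen as sulfur dioxide, and the four carbons C2, C3, C1 and C4 remain as a diene that still carries the oxazole ring on C3. Along the way C2-C3, C1-C4 and O5-S7 each rises to a double bond, while C3-C1 drops to a single bond. At the transition state the reacting atoms form a ring of six atoms.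

Where is the fork? Both paths break the same bonds, and they go by two names, exo and endo. The exo path starts from the structure above, and the endo path starts from `O=[S@:7]1[CH2:2][C:3](c2ncco2)=[CH:1][CH2:4][O:5]1`, the same connectivity with the opposite sense at S7. These two drawings are mirror images, and the hand is arbitrary: either enantiomer can take either path.

Before any number, here is what a forecaster would say from the structures alone. The forecaster reasoned that the oxazole ring on C3 would help the developing conjugation equally on both paths and should not tell them apart. It reasoned that the geometry at sulfur would tell them apart. The forecaster pictured the oxygen on S7 folded over the forming diene on the endo path. It thought that this oxygen would gain a weak attractive contact with the pi system of C1 and C3. It mistakenly thought that the sulfur lone pair would lie antiperiplanar to the departing C2-S7 bond in that arrangement, though a lone pair cannot be antiperiplanar to a bond at its own atom. Partly on that mistaken premise, the forecaster argued that the exo arrangement would give these up and would place that lone pair less favourably toward the departing carbon. The forecaster expected that the endo transition state would lie lower, and it guessed a size for the gap between the two.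

Unless something else is named, an energy here is an electronic energy at ωB97M-V/def2-TZVP on geometries from B3LYP-D3(BJ)/def2-SVP in the gas phase, and a barrier is counted from the reactant at its lowest located minimum. On the order of the two paths, the blind forecast that the endo path would have the lower barrier holds: the barrier in electronic energy above the reactant at its lowest located minimum at ωB97M-V/def2-TZVP//B3LYP-D3(BJ)/def2-SVP in the gas phase on the endo path, 26.1 kcal/mol, is lower than that on the exo path, 27.3 kcal/mol. The blind forecast of 2.0 kcal/mol for the gap by which the endo path would lie below the other, both barriers taken in electronic energy above the reactant at its lowest located minimum at ωB97M-V/def2-TZVP//B3LYP-D3(BJ)/def2-SVP in the gas phase, came out 0.8 kcal/mol too large, which counts as a hit. With both barriers on the board, the endo path is favoured over the exo path, of the paths computed: the barrier in electronic energy above the reactant at its lowest located minimum at ωB97M-V/def2-TZVP//B3LYP-D3(BJ)/def2-SVP in the gas phase of the endo path lies 1.2 kcal/mol below that of the exo path.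

Now we go to the saddle points themselves. The charges are IAO charges and the bond orders are of Wiberg's kind, in the IAO basis, at B3LYP-D3(BJ)/def2-SVP. The transition state is central in both paths. Where do the two breaking bonds and the atoms around them stand at that point? The two paths are about the same in the mean share of their change in bond order that the two breaking bonds have made, the charge on C2, the charge on C4, the charge on O5, the charge on S7 and the synchronicity, all at the transition state.

Both paths end in the same pair, `O=S=O` and `C=CC(=C)c1ncco1`. For the two sides of the reaction, the reaction energy in electronic energy between the separate, relaxed molecules of the two sides at ωB97M-V/def2-TZVP//B3LYP-D3(BJ)/def2-SVP in the gas phase on the exo path, 12.4 kcal/mol, and that on the endo path, 12.3 kcal/mol, are about the same. The small gap between these reaction energies can only come from the conformers computed. Last, we look at the same two saddle points in the energies that come with the geometries, where the barrier in electronic energy above the reactant at its lowest located minimum at B3LYP-D3(BJ)/def2-SVP in the gas phase on the exo path, 22.5 kcal/mol, and that on the endo path, 22.1 kcal/mol, are about the same.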